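I start from the drawing: `C[S@:4](=[O:6])[CH2:5]/[CH:3]=[CH:7]/C1CCC1>>C[S:4][O:6][C@@H:7](C1CCC1)[CH:3]=[CH2:5]`. S4 holds a methyl group, O6 and C5. C5 is a methylene carbon next to C3, and C3 is double-bonded to C7. C7 carries a cyclobutyl ring. On the right side, O6 sits on C7, and S4 keeps its methyl group. So C7-O6 forms and C5-S4 breaks. C3-C5 rises to a double bond. C7-C3 drops to a single bond. S4-O6 drops to a single bond as well. I commit to that account of the bonds.

The step drawn here, read from left to right, is a [2,3]-sigmatropic rearrangement of an allylic sulfoxide or selenoxide (the Mislow-Evans type).

At the transition state the reacting atoms form a ring of five atoms. Now I ask how hard the shift should be from the structures alone. The forecaster reasoned that no charges would separate in this cyclic shift. It reasoned that the barrier should allow the shift at warm temperatures without catalysis. The forecaster expected the cyclobutyl group to slow the approach of oxygen and to help a partial positive charge at C7. Those two effects should roughly cancel. Then I turn to the two ends. The forecaster judged the sulfoxide to be the more stable isomer. The sulfenate ester should lie above it, with a weaker sulfur-oxygen single bond. Its terminal vinyl group should cost a further amount against the internal alkene of the reactant. The forecaster concluded that the step would be endothermic.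

Now I need energies. Barriers are counted from the reactant at its lowest located minimum; unless something else is named they are given in electronic energy, in the gas phase, at ωB97M-V/def2-TZVP//B3LYP-D3(BJ)/def2-SVP. The calculation gives a 25.0 kcal/mol barrier in electronic energy above the reactant at its lowest located minimum at ωB97M-V/def2-TZVP//B3LYP-D3(BJ)/def2-SVP in the gas phase. The blind forecast of 23.0 kcal/mol for the barrier in electronic energy above the reactant at its lowest located minimum at ωB97M-V/def2-TZVP//B3LYP-D3(BJ)/def2-SVP in the gas phase was 2.0 kcal/mol too low, which counts as a hit.

Next I move the zero. The path shows a 24.6 kcal/mol barrier in electronic energy above the minimum at the reactant end of the path at ωB97M-V/def2-TZVP//B3LYP-D3(BJ)/def2-SVP in the gas phase.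

Then I keep the geometries and vary the level. With the saddle point and the minima on both sides kept as optimised at B3LYP-D3(BJ)/def2-SVP, the barrier in electronic energy above the reactant at its lowest located minimum in the gas phase comes to 12.6 kcal/mol at B3LYP-D3(BJ)/def2-SVP, 15.4 kcal/mol at B3LYP/6-31G(d), 16.2 kcal/mol at PBE0-D3(BJ)/def2-SVP, 22.7 kcal/mol at PBE0-D3(BJ)/def2-TZVP and 25.0 kcal/mol at ωB97M-V/def2-TZVP. I take each shift on its own. To start, going from B3LYP-D3(BJ)/def2-SVP to B3LYP/6-31G(d)//B3LYP-D3(BJ)/def2-SVP, in electronic energy in the gas phase, raises the barrier, counted from the reactant at its lowest located minimum, by 2.8 kcal/mol. Next, going from B3LYP-D3(BJ)/def2-SVP to PBE0-D3(BJ)/def2-SVP//B3LYP-D3(BJ)/def2-SVP, in electronic energy in the gas phase, raises the barrier, counted from the reactant at its lowest located minimum, by 3.6 kcal/mol. Then going from B3LYP-D3(BJ)/def2-SVP to PBE0-D3(BJ)/def2-TZVP//B3LYP-D3(BJ)/def2-SVP, in electronic energy in the gas phase, raises the barrier, counted from the reactant at its lowest located minimum, by 10.1 kcal/mol.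

Last, I go to where the step leads. The path closes with a reaction energy in electronic energy between the minima at the two ends of the path at ωB97M-V/def2-TZVP//B3LYP-D3(BJ)/def2-SVP in the gas phase that comes to -0.5 kcal/mol. I also have a reaction energy in electronic energy between the minima at the two ends of the path at B3LYP-D3(BJ)/def2-SVP in the gas phase that comes to -10.5 kcal/mol. The separated molecules give a reaction energy in electronic energy between the separate, relaxed molecules of the two sides at ωB97M-V/def2-TZVP//B3LYP-D3(BJ)/def2-SVP in the gas phase that comes to -0.3 kcal/mol. Now the balance of the two sides. The blind forecast of 6.0 kcal/mol for the reaction energy in electronic energy between the separate, relaxed molecules of the two sides at ωB97M-V/def2-TZVP//B3LYP-D3(BJ)/def2-SVP in the gas phase was 6.3 kcal/mol too high. By experiment, the equilibrium between an allylic sulfoxide and its sulfenate usually lies on the side of the sulfoxide.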